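`C[O:4][N+:1]([O-:3])([OH:8])[CH:7](C)C`

Three bonds carry the step as drawn: C7-O8 forms, C7-N1 breaks, and O8-N1 breaks. The starting structure is `C[O:4][N+:1]([O-:3])([OH:8])[CH:7](C)C`. Its nitrogen N1 has a formal positive charge and four neighbours: the methoxy oxygen O4, the negatively charged O3, the hydroxyl oxygen O8 and the isopropyl carbon C7.

What do these changes leave behind? C7 and O8 both leave N1 and end up joined to each other, which gives `CC(C)O`. N1 keeps O4 and O3, and N1-O3 rises to a double bond in `C[O:4][N:1]=[O:3]`. The formal charges on N1 and O3 are gone in that product.

Which atoms have to come close at the saddle point? C7, O8 and N1 are the ends of the three bonds named above, and at the saddle point these three atoms form a ring. A bond that changes lies outside that ring.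

Where do the geometries come from? The saddle point and the minima on both sides of it were optimised at B3LYP-D3(BJ)/def2-SVP in the gas phase; every other level enters as a single point on those geometries. For the energies, the level is B3LYP-D3(BJ)/def2-SVP in the gas phase and the energies are given in electronic energy, unless something else is named; a barrier is counted from the minimum at the reactant end of the path.

How high is the climb to the three-membered arrangement, and how much does the answer depend on the level named with it? The shifts come before the barriers themselves.

What does the change to the M06-2X level do? Starting from the geometry's own level, in electronic energy in the gas phase, the change from B3LYP-D3(BJ)/def2-SVP to M06-2X/def2-TZVP//B3LYP-D3(BJ)/def2-SVP raises the barrier, counted from the minimum at the reactant end of the path, by 8.8 kcal/mol.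

And the change to the ωB97M-V level? Here, in electronic energy in the gas phase, the change from B3LYP-D3(BJ)/def2-SVP to ωB97M-V/def2-TZVP//B3LYP-D3(BJ)/def2-SVP raises the barrier, counted from the minimum at the reactant end of the path, by 4.3 kcal/mol.

What, then, are the barriers, taken in the same order of levels? For this one saddle point, on the geometries optimised at B3LYP-D3(BJ)/def2-SVP, the saddle point's and those of the minima on both sides, the barrier in electronic energy above the minimum at the reactant end of the path in the gas phase comes to 54.6 kcal/mol at B3LYP-D3(BJ)/def2-SVP, 63.4 kcal/mol at M06-2X/def2-TZVP and 58.8 kcal/mol at ωB97M-V/def2-TZVP.

What separates the two ends of the path? The geometry's own level yields a reaction energy of -30.7 kcal/mol in electronic energy between the minima at the two ends of the path at B3LYP-D3(BJ)/def2-SVP in the gas phase. The second level in the order has a reaction energy of -31.1 kcal/mol in electronic energy between the minima at the two ends of the path at M06-2X/def2-TZVP//B3LYP-D3(BJ)/def2-SVP in the gas phase. From the third level comes a reaction energy of -32.2 kcal/mol in electronic energy between the minima at the two ends of the path at ωB97M-V/def2-TZVP//B3LYP-D3(BJ)/def2-SVP in the gas phase.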